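`Clc1ccc([C:3]#[N+:7][S-:4])cc1.c1cc([C:8]#[CH:6])co1>>Clc1ccc(-[c:3]2[n:7][s:4][cH:6][c:8]2-c2ccoc2)cc1`

`Clc1ccc([C:3]#[N+:7][S-:4])cc1.C[C:8]#[CH:6]>>C[c:8]1[c:3](-c2ccc(Cl)cc2)[n:7][s:4][cH:6]1`

The two reactions drawn here belong to one class: read from left to right, each is a 1,3-dipolar cycloaddition of a nitrile sulfide to an alkyne.

The nitrile sulfide stays the same in the 3-furyl member and the methyl member: a para-chlorophenyl group sits on C3, and the chain runs from C3 through N7 to S4, with a triple bond between C3 and N7, a positive charge on N7 and a negative charge on S4. The other molecule in each member is a terminal alkyne, with C8 triple-bonded to C6 and a hydrogen on C6. In both reactions two new bonds form, C3-C8 and S4-C6, and no bond breaks outright as drawn. The two triple bonds, C3-N7 and C8-C6, each end up inside a new ring. That ring has five atoms: C3, N7, S4, C6 and C8.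

The one group that differs is the group on C8. In the 3-furyl member, C8 carries a furan ring, attached as the 3-furyl group; in the methyl member, C8 carries a methyl group. C8 is itself a reacting atom, the alkyne carbon that takes on the new bond to C3, and the varied group sits directly on it. The products are isothiazoles with the para-chlorophenyl group on C3, a hydrogen on C6, and on C8 the 3-furyl group or the methyl group.

Each structure is the one optimised in the gas phase, with the solvent model added by a single-point calculation; a gap is called only where it is larger than 1.0 kcal/mol; all barriers here are electronic energies from one level, B3LYP-D3(BJ)/def2-SVP; the two barriers have the same kind of zero: the separated molecules.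

The 3-furyl member comes to a barrier of 6.8 kcal/mol in the gas phase, the methyl member to one of 9.9 kcal/mol, a gap of 3.1 kcal/mol with the 3-furyl member as the lower.

The barriers in a conductor-like polarizable continuum model of acetonitrile are 9.6 kcal/mol for the 3-furyl member and 12.3 kcal/mol for the methyl member: the two lie 2.7 kcal/mol apart, and the 3-furyl member has the lower barrier.

From the gas phase to the conductor-like model of acetonitrile the 3-furyl member's barrier moves by +2.8 kcal/mol and the methyl member's by +2.4 kcal/mol; taken as the methyl member's barrier less the 3-furyl member's, the gap is +3.1 kcal/mol in the gas phase and +2.7 kcal/mol in the conductor-like model of acetonitrile, a move of 0.4 kcal/mol.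

With 343 pairs of 273 reactions of this class counted, a barrier's move has a median size of 2.4 kcal/mol, a gap's move one of 0.2 kcal/mol, and eight of ten gaps move by no more than 0.6 kcal/mol; where the gap is called in the gas phase, in 116 pairs, the order holds in the conductor-like model of acetonitrile in 87, turns in none and is too close to call in 29; this pair is one of those counted.

When a further pair of the class is taken up, what the gap is in the gas phase serves as the estimate in the conductor-like model of acetonitrile, and eight of ten stay within 0.6 kcal/mol of that; against a gap's 0.2 kcal/mol, a barrier's own median move is 2.4 kcal/mol: twice as much or more; what is counted is what the change of medium does to a pair's gap, not the error of the continuum model.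

Worked on this pair: a move of 0.4 kcal/mol, within the allowance of 0.6 kcal/mol; the pair's order holds: the 3-furyl member has the lower barrier in the gas phase and in the conductor-like model of acetonitrile.

How often such an estimate holds was counted on some computed cases of the class; for further cases it may hold less often.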